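`C[CH:2](O)C[CH:5]1C[O:8]1`

Student: How far is the barrier of this step corrected, and what margin do I keep on a further step of its class?

Tutor: A ring of four reacting atoms, C2, C5, O8 and H2, marks the saddle point of this step: `C[CH:2](O)C[CH:5]1C[O:8]1>>C[C:2]1(O)C[CH:5]1C[OH:8]`. A class here gathers steps in which the same bonds change; in this step a carbon-carbon bond forms, a hydrogen-oxygen bond forms, a carbon-hydrogen bond breaks and a carbon-oxygen bond breaks; its fellow members are steps that start from one molecule, from two public data sets, recomputed here. The sorting looks at the changing bonds and at which of them share an atom, at nothing beyond in the molecule; the members hold up to 10 non-hydrogen atoms.

Take the reactant first. It is a secondary alcohol with an epoxide at the end of its chain. C2 is the carbon of the alcohol: it bears a methyl group, a hydroxyl group and H2, and its fourth bond goes to a methylene group. That methylene group links C2 to C5. C5 carries one hydrogen and belongs to the three-membered ring of the epoxide, whose other two members are O8 and a second methylene group. O8 is an ether oxygen in this ring and bears no hydrogen.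

Now the changes. C2-H2 breaks and O8-H2 forms, which moves H2 from carbon to oxygen. C5-O8 breaks, which opens the epoxide, and C5-C2 forms. What is new in the product is a cyclopropane, made of C2, C5 and the methylene group that links them. C2 now bears its methyl and hydroxyl groups on that ring, and C5 bears a hydroxymethyl group, whose oxygen is O8 with the former H2 on it.

One level throughout, B3LYP-D3(BJ)/def2-SVP, geometries and harmonic frequencies included; 298.15 K, an ideal gas at 1 atm; in this class one molecule passes through the saddle point; each barrier is taken from the minimum at the reactant end of the path. Zero-point energy, thermal enthalpy and entropy all change on the way up; the first two changes, and minus the temperature times the third, make the electronic barrier a free energy of activation. A correction of -3.2 kcal/mol leads from this step's barrier of 71.8 kcal/mol in electronic energy to 68.6 kcal/mol in free energy. In the 34 steps counted for this class the median correction is -4.8 kcal/mol, four in five from -6.7 kcal/mol to -3.3 kcal/mol; this step's correction lies over that range. Taking 4.8 kcal/mol off the electronic barrier of each of these steps gave the one in free energy to within 1.9 kcal/mol in at least four cases in five: the margin to keep. Applied here the rule yields 67.0 kcal/mol, the calculation 68.6 kcal/mol; that leaves 1.6 kcal/mol, which is inside the margin; the margin is the greater distance from the median to an end of the range, so a step past the end nearer the median may still fall inside it.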